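Read the drawing first: `[CH:8]#[N+:3][NH-:9].COC[CH:4]=[C:5](C)C>>COC[C@H:4]1[NH:9][N:3]=[CH:8][C:5]1(C)C`. C5 carries two methyl groups, and its neighbour C4 carries one hydrogen and a methoxymethyl group. In the other molecule, C8 and N9 each bear one hydrogen. N3 stands between them with a formal positive charge, and N9 holds the formal negative one.

The step drawn here, read from left to right, is a 1,3-dipolar cycloaddition of a nitrile imine to an alkene.

Which bonds must change? Two bonds form, C8-C5 and N9-C4, and a ring of five atoms closes. C5-C4 drops to a single bond, and C8-N3 drops from a triple to a double bond.

What would one expect from these structures alone? The forecaster reasoned that C5 would become quaternary and that forming a bond there would cost energy at the transition state. It expected the load at both ends of the alkene to push the barrier up. The forecaster judged that the parent dipole stored a great deal of energy, so the reaction should be downhill. It expected the two methyl groups and eclipsing in the product ring to trim that release somewhat.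

How high is the saddle point, then? For the figures from here on, unless the sentence names something else, read every energy as electronic energy at ωB97M-V/def2-TZVP on geometries from B3LYP-D3(BJ)/def2-SVP in the gas phase and every barrier as measured from the separated molecules. The calculation gives a barrier of 9.8 kcal/mol in electronic energy above the separated molecules at ωB97M-V/def2-TZVP//B3LYP-D3(BJ)/def2-SVP in the gas phase. The blind forecast of 15.0 kcal/mol for the barrier in electronic energy above the separated molecules at ωB97M-V/def2-TZVP//B3LYP-D3(BJ)/def2-SVP in the gas phase came out 5.2 kcal/mol too high.

From where is that climb counted? The two partners also form a complex at the reactant end of the path. Starting there, the count arrives at a barrier of 12.9 kcal/mol in electronic energy above the complex of the two partners at ωB97M-V/def2-TZVP//B3LYP-D3(BJ)/def2-SVP in the gas phase.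

How far apart do the two zeros lie? Counted from the complex of the two partners the barrier in electronic energy at B3LYP-D3(BJ)/def2-SVP in the gas phase is 5.9 kcal/mol higher than counted from the separated molecules. The depth of the complex is no sharp number here: in a double-zeta basis close partners borrow each other's basis functions, and that lowers both the complex and the transition state by a few kcal/mol against the separated molecules.

What happens when the structures stay and the energy method changes? Level after level on the same structures (the saddle point and the minima on both sides, from B3LYP-D3(BJ)/def2-SVP), the barrier in electronic energy above the separated molecules in the gas phase reads 6.2 kcal/mol at B3LYP-D3(BJ)/def2-SVP, 7.4 kcal/mol at M06-2X/6-31G(d), 11.1 kcal/mol at M06-2X/def2-TZVP, 6.2 kcal/mol at PBE0-D3(BJ)/def2-SVP and 9.8 kcal/mol at ωB97M-V/def2-TZVP. Against the geometry's own level, from B3LYP-D3(BJ)/def2-SVP to M06-2X/6-31G(d)//B3LYP-D3(BJ)/def2-SVP the barrier, counted from the separated molecules, rises by 1.2 kcal/mol; both barriers are in electronic energy in the gas phase. Next in the row, from B3LYP-D3(BJ)/def2-SVP to M06-2X/def2-TZVP//B3LYP-D3(BJ)/def2-SVP the barrier, counted from the separated molecules, rises by 4.9 kcal/mol; both barriers are in electronic energy in the gas phase. For the third comparison, from B3LYP-D3(BJ)/def2-SVP to PBE0-D3(BJ)/def2-SVP//B3LYP-D3(BJ)/def2-SVP the barrier, counted from the separated molecules, moves by 0.0 kcal/mol: the two values count as about the same; both barriers are in electronic energy in the gas phase.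

What does a continuum medium do to the same climb? Going from the gas phase to a conductor-like polarizable continuum model of acetonitrile at B3LYP-D3(BJ)/def2-SVP, in electronic energy, raises the barrier, counted from the separated molecules, by 2.8 kcal/mol, and going from the gas phase to the SMD (solvation model based on density) continuum model of acetonitrile at B3LYP-D3(BJ)/def2-SVP, in electronic energy, raises the barrier, counted from the separated molecules, by 2.0 kcal/mol. Going from the gas phase to a conductor-like polarizable continuum model of toluene at B3LYP-D3(BJ)/def2-SVP, in electronic energy, raises the barrier, counted from the separated molecules, by 1.6 kcal/mol, while going from the gas phase to the SMD (solvation model based on density) continuum model of toluene at B3LYP-D3(BJ)/def2-SVP, in electronic energy, moves the barrier, counted from the separated molecules, by 0.8 kcal/mol: the two values count as about the same.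

Where does the step lead? The path ends with a -64.2 kcal/mol reaction energy in electronic energy between the minima at the two ends of the path at ωB97M-V/def2-TZVP//B3LYP-D3(BJ)/def2-SVP in the gas phase. The same path carries a -56.0 kcal/mol reaction energy in electronic energy between the minima at the two ends of the path at B3LYP-D3(BJ)/def2-SVP in the gas phase. The step also shows a -68.8 kcal/mol reaction energy in electronic energy between the separate, relaxed molecules of the two sides at ωB97M-V/def2-TZVP//B3LYP-D3(BJ)/def2-SVP in the gas phase. The blind forecast of -52.0 kcal/mol for the reaction energy in electronic energy between the separate, relaxed molecules of the two sides at ωB97M-V/def2-TZVP//B3LYP-D3(BJ)/def2-SVP in the gas phase came out 16.8 kcal/mol too high.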